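A: The forecaster saw the structures, the bonds that change, the level and the medium. This was the reaction in front of it: `COC(=O)CC[C@H:4]([CH2:8]C)[O:7][C:2](SC)=[S:6]>>COC(=O)CC/[CH:4]=[CH:8]/C.CS[C:2](=[O:7])[SH:6]`.

B: And what could it not see?

A: Any number of the calculation: energies, lengths and bond orders were all hidden.

B: Then read the drawing.

A: C4 carries O7, and O7 is joined to C2. C2 is double-bonded to S6 and bears the methylthio group. C8 stands next to C4 and carries H8 and a methyl group. The ester group stands at the end of the chain on C4. The new bond H8-S6 forms, while H8-C8 and C4-O7 break. C8-C4 rises to a double bond, O7-C2 rises to a double bond, and C2-S6 drops to a single bond.

A: The step drawn here, read from left to right, is a Chugaev elimination.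

B: How did the forecaster approach the barrier?

A: The forecaster reasoned that nothing on the substrate would speed the step strongly. The forecaster judged C4 an ordinary secondary carbon. The forecaster judged the ester group too remote to conjugate with the forming double bond. The forecaster thought that the thiocarbonyl sulfur would be a soft base and that C4-O7 would be no especially weak bond. The forecaster guessed a figure for the free-energy barrier from these points.

B: And the transition state?

A: The forecaster pictured a fairly symmetric ring. It expected C4-O7 to be stretched substantially from a normal single bond. It expected H8 to be caught in transfer with H8-C8 clearly stretched. The forecaster concluded that bond breaking and bond making would be comparably advanced and that the transition state would be central.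

B: How high is the climb?

A: The level is ωB97M-V/def2-TZVP//B3LYP-D3(BJ)/def2-SVP in the gas phase, the energies are given in free energy (low modes after Grimme, 1 atm) and a barrier is counted from the reactant at its lowest located minimum, unless something else is named. The calculation gives a barrier of 38.0 kcal/mol in free energy (low modes after Grimme, 1 atm) above the reactant at its lowest located minimum at ωB97M-V/def2-TZVP//B3LYP-D3(BJ)/def2-SVP in the gas phase. The blind forecast of 36.0 kcal/mol for the barrier in free energy (low modes after Grimme, 1 atm) above the reactant at its lowest located minimum at ωB97M-V/def2-TZVP//B3LYP-D3(BJ)/def2-SVP in the gas phase was 2.0 kcal/mol too low, which counts as a hit.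

B: And the balance of the whole step?

A: It comes out as a reaction energy that comes to -4.8 kcal/mol in free energy (low modes after Grimme, 1 atm) between the separate, relaxed molecules of the two sides at ωB97M-V/def2-TZVP//B3LYP-D3(BJ)/def2-SVP in the gas phase.

B: What marks the saddle point?

A: It has a single imaginary frequency of 370i cm-1. The path runs in one stage.

B: Take the bond to the departing hydrogen.

A: The path opens with an H8-C8 distance of 1.10 Å at the reactant end of the path and comes to an H8-C8 distance of 1.23 Å at the transition state. The forecast of 1.34 Å for H8-C8 was 0.11 Å too long.

B: Now the carbon-oxygen bond.

A: Here the path opens with a C4-O7 distance of 1.46 Å at the reactant end of the path, and the saddle point has a C4-O7 distance of 2.16 Å at the transition state. The forecast of 1.98 Å for C4-O7 was 0.18 Å too short.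

B: Where does the sulfur stand?

A: The optimised structure has an H8-S6 distance of 1.84 Å, set against an H8-S6 distance of 1.36 Å at the product end of the path.

B: How far has each bond come?

A: By bond order is meant the Wiberg bond order in the IAO basis, by charge the IAO charge, at B3LYP-D3(BJ)/def2-SVP. The saddle point shows a C4-O7 bond order of 0.25 at the transition state, an H8-C8 bond order of 0.59 and an H8-S6 bond order of 0.29. C4-O7 has covered 72% of the way to its product bond order. H8-C8 has covered 37% of the way to its product bond order. H8-S6 has covered 31% of the way to its product bond order. Against the guess that breaking and making would be comparably advanced, the breaking of C4-O7 runs ahead of the making of H8-S6.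

B: And around the ring?

A: The same structure has a C8-C4 bond order of 1.32, an O7-C2 bond order of 1.54 and a C2-S6 bond order of 1.28. O7 carries -0.30 e on O7 at the reactant end of the path and -0.44 e on O7 at the transition state.

B: What is the sequence along the path?

A: Along the path C4-O7 changes before H8-C8, and along the path H8-C8 and H8-S6 change together.

B: And the overall look of the transition state?

A: The calculation reports a synchronicity of 0.73 at the transition state. On average the three forming and breaking bonds stand at 47% of their change in bond order at the transition state. The blind forecast that the transition state would be central holds: the transition state is central.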